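What barrier does this step have at each of three levels of theory, and what does going from one level to another do to it?

The ring in which the bonds change, at the saddle point of `C1CC[CH:7]=[N+:5]([O-:4])C1.C/[CH:3]=[CH:6]\C=O>>C[C@H:3]1[O:4][N:5]2CCCC[C@H:7]2[C@H:6]1C=O`, has five atoms: C7, N5, O4, C3 and C6. As drawn, from left to right, this step is a 1,3-dipolar cycloaddition of a nitrone to an alkene.

The structures give the answer its frame. In `[O-:4][N+:5]1=[CH:7]CCCC1`, a six-membered ring, C7 is doubly bonded to N5. N5 carries a positive formal charge and O4, bonded to it, the negative one. In `C/[CH:3]=[CH:6]\C=O`, C3 and C6 share a double bond; C3 bears a methyl group and C6 a formyl group. Two bonds form: C7-C6 and O4-C3. C7-N5 drops to a single bond, and C6-C3 drops to a single bond too. The product `C[C@H:3]1[O:4][N:5]2CCCC[C@H:7]2[C@H:6]1C=O` has a five-membered ring of O4, N5, C7, C6 and C3, which shares N5 and C7 with the old six-membered ring. This transition state is endo, with the formyl group s-trans to the reacting C3-C6 double bond.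

The geometry of the saddle point was found at B3LYP-D3(BJ)/def2-SVP, and the minima on both sides were optimised at that level too. M06-2X/6-311+G(d,p) and M06-2X/6-31G(d) enter as single points on those geometries. Three matters are open. What does a change of level do to the barrier? How high is the barrier at each level? What reaction energy comes with each level?

What follows is electronic energy at B3LYP-D3(BJ)/def2-SVP in the gas phase, with each barrier counted from the separated molecules, wherever nothing else is named. The shift comes ahead of the barriers themselves. Going from B3LYP-D3(BJ)/def2-SVP to M06-2X/6-311+G(d,p)//B3LYP-D3(BJ)/def2-SVP, in electronic energy in the gas phase, raises the barrier, counted from the separated molecules, by 1.4 kcal/mol. Now the barriers, level by level. On the geometries optimised at B3LYP-D3(BJ)/def2-SVP, the saddle point's and those of the minima on both sides, the barrier in electronic energy above the separated molecules in the gas phase comes to 1.8 kcal/mol at B3LYP-D3(BJ)/def2-SVP, 3.2 kcal/mol at M06-2X/6-311+G(d,p) and 0.8 kcal/mol at M06-2X/6-31G(d).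

A second starting point lies on the path: the two partners meet in a complex on the way to the saddle point. From there the step shows a 13.4 kcal/mol barrier at B3LYP-D3(BJ)/def2-SVP in the gas phase, in electronic energy, above the complex of the two partners. The other figure from that starting point is an 11.6 kcal/mol barrier at M06-2X/6-31G(d)//B3LYP-D3(BJ)/def2-SVP in the gas phase, in electronic energy, above the complex of the two partners. Counted from the complex of the two partners the barrier in electronic energy at B3LYP-D3(BJ)/def2-SVP in the gas phase is 11.6 kcal/mol higher than counted from the separated molecules. One caution: in a basis of this size each partner borrows the other's basis functions once the two are close, which lowers the complex and the transition state by a few kcal/mol against the separated molecules (basis-set superposition).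

What energy lies between the two sides of the step? The calculation gives a reaction energy of -27.7 kcal/mol at B3LYP-D3(BJ)/def2-SVP in the gas phase, in electronic energy, between the separate, relaxed molecules of the two sides. The first of the single points comes to a reaction energy of -34.8 kcal/mol at M06-2X/6-311+G(d,p)//B3LYP-D3(BJ)/def2-SVP in the gas phase, in electronic energy, between the separate, relaxed molecules of the two sides. The second comes to a reaction energy of -38.7 kcal/mol at M06-2X/6-31G(d)//B3LYP-D3(BJ)/def2-SVP in the gas phase, in electronic energy, between the separate, relaxed molecules of the two sides.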